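`C[S@:9](=[O:5])[C:1](C)(CC1OCCO1)[CH3:4]`

H4-O5 has to be made, and H4-C4 and C1-S9 have to be broken, in `C[S@:9](=[O:5])[C:1](C)(CC1OCCO1)[CH3:4]>>C[S:9][OH:5].C[C:1](CC1OCCO1)=[CH2:4]`. As drawn, from left to right, this step is a sulfoxide syn elimination. The reactant is a sulfoxide with a defined configuration at S9, which carries a methyl group, the doubly bonded O5 and C1. C1 bears no hydrogen: besides S9 it holds a methyl group, the methyl carbon C4 and a methylene group. That methylene group leads to the acetal carbon of a five-membered dioxolane ring with its two oxygen atoms. H4 is one of the three hydrogens on C4, and C4 and S9 stand on the same carbon, C1, so the hydrogen and the sulfur depart from neighbouring carbons. O5 is the atom that receives H4. The step gives two molecules. In one of them, S9 bears the methyl group and O5, S9-O5 drops to a single bond, and O5 bears the former H4. In the other, C4-C1 rises to a double bond, with C4 now a terminal methylene carbon. On geometries from B3LYP-D3(BJ)/def2-SVP throughout: electronic energies in the gas phase, with barriers from the reactant at its lowest located minimum. This step's barrier reads 24.4 kcal/mol at B3LYP-D3(BJ)/def2-SVP and 34.6 kcal/mol at ωB97M-V/def2-TZVP, a move by +10.2 kcal/mol. The moves of 121 steps computed alike in its class have the median +12.1 kcal/mol; eight of ten are found in the span from +10.0 kcal/mol to +14.5 kcal/mol: this step lies inside that span. The barrier at B3LYP-D3(BJ)/def2-SVP with the class's median added came within 2.4 kcal/mol of the barrier at ωB97M-V/def2-TZVP in eight of ten or more of these steps: allow for as much on a next step of the class. With no median added, this step's two barriers, 24.4 kcal/mol and 34.6 kcal/mol, are 10.2 kcal/mol apart; the sum with the median, 36.5 kcal/mol, is 1.9 kcal/mol off, within the allowance. This step does not belong to the 121 steps counted.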